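Notes to self on the ring opening of `C[C@@H:1]1[O:8]C[C@H:9](C)[O:4]1`. Start with what sits where. The ring has five atoms: C1, O8, an unlabelled methylene carbon, C9 and O4. C1 carries a methyl group and a hydrogen and is bonded to both ring oxygens. C9 carries a methyl group and H9, and is bonded to O4 and to the methylene carbon. O8 sits between C1 and that methylene carbon. The product is `C[CH-:1][O+:4]=[C:9](C)C[OH:8]`, an open chain drawn with a negative formal charge on C1 and a positive one on O4.

Three bonds change as drawn. O8-H9 forms. O8-C1 breaks. C9-H9 breaks. In the product O8 is a hydroxyl oxygen, and C9 is drawn with a double bond to O4. The reacting atoms make a ring of five atoms at the transition state.

What would one expect from the drawings alone? The forecaster reasoned that a product with separated charges and nothing to steady either end should lie high above the closed ring. From this the forecaster concluded that the transition state would look like the product, and that the barrier would be very large. On sequence, the forecaster argued that the hydrogen should start to leave C9 ahead of its capture by O8. It reasoned that the ring bond would let go afterwards, as a relaxation beyond the saddle point. The forecaster pictured a path of two phases, a hydrogen phase and then a ring-opening phase.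

Conventions before any number: by bond order is meant the Wiberg bond order in the IAO basis, by charge the IAO charge. Also, barriers are counted from the minimum at the reactant end of the path; unless something else is named they are given in electronic energy, in the gas phase, at B3LYP-D3(BJ)/def2-SVP.

Where does the saddle point lie? The calculation says that the transition state lies at 24% of the stretch of the path in which the bonds change. The thing to look at there is where H9 stands between C9 and O8, and what the ring bond at O8 is doing. Right next to the top, 25% into the stretch of the path in which the bonds change, the electronic energy at B3LYP-D3(BJ)/def2-SVP in the gas phase stands at 94.1 kcal/mol above the minimum at the reactant end of the path; O8-H9 is 1.05 Å long (bond order 0.62), O8-C1 is 1.61 Å long (0.71), C9-H9 is 1.89 Å long (0.22).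

How high is that top? The calculation gives a 94.1 kcal/mol barrier in electronic energy above the minimum at the reactant end of the path at B3LYP-D3(BJ)/def2-SVP in the gas phase. A single point on the same geometry gives a 93.6 kcal/mol barrier in electronic energy above the minimum at the reactant end of the path at ωB97M-V/def2-TZVP//B3LYP-D3(BJ)/def2-SVP in the gas phase. On the height, the blind forecast of 72.0 kcal/mol for the barrier in electronic energy above the minimum at the reactant end of the path at B3LYP-D3(BJ)/def2-SVP in the gas phase came out 22.1 kcal/mol too low. On the position of the saddle point, the blind forecast that the transition state would be late does not hold: judged by how far the bond changes have come, the transition state is central.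

Now the sequence, taking the two bonds to hydrogen against each other: the forecast that C9-H9 would change before O8-H9 along the path does not hold: along the path C9-H9 and O8-H9 change together. The halfway marks are worth keeping: C9-H9 is half changed at 17% of the stretch of the path in which the bonds change, and O8-H9 is half changed at 19% of that stretch. For the ring bond, O8-C1 is half changed at 55% of that stretch. The calculation finds that along the path C9-H9 changes before O8-C1, and likewise along the path O8-C1 lags behind O8-H9.

Does that spread of marks count as separate phases? On the shape of the path, the blind forecast that the path would run in two stages does not hold: along the path the bonds change in one stage.

What remains is the product end, where the thing to check is the distance between O8 and C1 and the energy that the open chain keeps. There, 98% into the stretch of the path in which the bonds change, the electronic energy at B3LYP-D3(BJ)/def2-SVP in the gas phase stands at 82.8 kcal/mol above the minimum at the reactant end of the path; O8-H9 is 0.97 Å long (bond order 0.84), O8-C1 is 2.32 Å long (0.14), C9-H9 is 2.54 Å long (0.02).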